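How far does the barrier of this step move between two kinds of calculation, and what do I allow for on a next step of its class? Look at what sits on the reacting atoms in `[CH:4]#[N+:2][NH-:8].C/[CH:3]=[CH:1]\CO>>C[C@@H:3]1[NH:8][N:2]=[CH:4][C@@H:1]1CO`. The step drawn here, read from left to right, is a 1,3-dipolar cycloaddition of a nitrile imine to an alkene. In the nitrile imine, C4 bears one hydrogen and a triple bond to N2, N2 carries the formal positive charge, and N8 bears one hydrogen and the formal negative charge. In the alkene, C3 bears a methyl group and C1 a hydroxymethyl group, with one hydrogen on each, and the two groups stand cis as drawn. C4-C1 forms, and N8-C3 forms. C1-C3 drops to a single bond. The product has a new five-membered ring free of formal charges, with a double bond between C4 and N2. Gas phase, electronic energies, barriers from the separated molecules; the geometries come from B3LYP-D3(BJ)/def2-SVP. 4.0 kcal/mol at B3LYP-D3(BJ)/def2-SVP, 5.9 kcal/mol at B3LYP-D3(BJ)/def2-TZVP: this step's barrier moves by +1.9 kcal/mol between the two. For that change the class's median is +2.6 kcal/mol over 175 steps computed alike; eight of ten lie between +2.1 kcal/mol and +3.9 kcal/mol; this step lies under the lower end of that span. Take the barrier at B3LYP-D3(BJ)/def2-SVP of a next step computed alike and add the median of its class; the barrier at B3LYP-D3(BJ)/def2-TZVP should lie within 1.3 kcal/mol of that: the sum lay that near in eight of ten or more of the steps counted. This step's own barriers, 4.0 kcal/mol at B3LYP-D3(BJ)/def2-SVP and 5.9 kcal/mol at B3LYP-D3(BJ)/def2-TZVP, differ by 1.9 kcal/mol; the sum with the median, 6.6 kcal/mol, is 0.7 kcal/mol off, within the allowance; that allowance is the span's longer side from the median: a step can lie beyond the end nearer the median and within the allowance. This step is one of the 175 steps counted.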